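Notes to self, reading `C[C:5](=[O:9])[N-:4][N+:7]#[C:3]c1ccc([N+](=O)[O-])cc1>>C[c:5]1[o:9][c:3](-c2ccc([N+](=O)[O-])cc2)[n:7][n:4]1` as drawn: C5 carries a methyl group and a double bond to O9, which makes an acetyl unit at one end of the chain, and C3 carries a para-nitrophenyl ring at the other end. As drawn, from left to right, this step is a ring closure of an N-acyl nitrile imine to a 1,3,4-oxadiazole.

Walk the reactant along its backbone. O9 is double-bonded to C5, C5 is single-bonded to N4, N4 is single-bonded to N7, and N7 is triple-bonded to C3. N4 bears a formal negative charge and no hydrogen. N7 bears a formal positive charge, so the two charged atoms are direct neighbours and the molecule as a whole is neutral. C3 has two neighbours as drawn: N7 and the ipso carbon of the aryl ring. C5 has three: the methyl carbon, O9 and N4. The nitro group stands para to C3 on the aryl ring and keeps its own pair of formal charges on both sides of the arrow. The methyl group, the aryl ring and the nitro group all stay as they are drawn.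

Now the changes. O9 and C3 are the two ends of the chain, and C3-O9 forms: this is the one new bond. Nothing breaks. Three existing bonds change order: C5-O9 drops to a single bond, N4-C5 rises to a double bond, and C3-N7 drops to a double bond. The link between the two nitrogens stays in place. What is new in the product is a ring of five atoms, closed through O9, which now bridges C5 and C3, and N4 and N7 now bear no formal charge.

B3LYP-D3(BJ)/def2-SVP, gas phase, for energies, geometries and harmonic frequencies alike; in this class one molecule passes through the saddle point, and both barriers count from the reactant at its lowest located minimum. The energy that vibrations keep at absolute zero, the zero-point energy, differs between starting point and saddle point: that difference is added. In electronic energy 5.8 kcal/mol, with zero-point energy 5.6 kcal/mol: this reaction's correction comes to -0.2 kcal/mol. 97 reactions counted for the class: a median correction of -0.4 kcal/mol, four in five between -0.5 kcal/mol and -0.3 kcal/mol. For a further reaction of the class: its electronic barrier less 0.4 kcal/mol, margin 0.1 kcal/mol: enough in at least four of five counted reactions. Here: 5.4 kcal/mol with the median correction, 5.6 kcal/mol by the calculation: 0.2 kcal/mol apart, outside the margin.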